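Question: which way round can the diazo ester `C=C[C:6](C(=O)OC)=[N+:1]=[N-:4]` add across the alkyne `N#CC[C:8]#[CH:3]`, and what barrier does each orientation have?

The diazo carbon C6 carries a vinyl group and a methyl ester group, and a double bond joins it to N1, which is bonded to the terminal nitrogen N4. N1 bears the formal positive charge and N4 the formal negative charge. The alkyne has two different ends: C3 carries a hydrogen, while C8 carries the cyanomethyl group, a methylene linked to a cyano group.

The two orientations form different bonds. The path called substituted carbon at nitrogen forms C6-C3 and N4-C8 and gives `C=C[C@:6]1(C(=O)OC)[N:1]=[N:4][C:8](CC#N)=[CH:3]1`. The path called substituted carbon at carbon forms C6-C8 and N4-C3 and gives `C=C[C@@:6]1(C(=O)OC)[N:1]=[N:4][CH:3]=[C:8]1CC#N`. Each product has a five-membered ring, with C6 as a ring atom still bearing the vinyl and ester groups. On both paths C6-N1 drops to a single bond and C3-C8 drops from a triple to a double bond.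

From these structures the forecaster reasoned that C6 would be the nucleophilic end of the dipole and N4 the electrophilic end. It reasoned that the cyanomethyl group would polarise the alkyne weakly and leave C3 with the larger orbital coefficient. The forecaster expected that C6 would prefer C3 on electronic grounds and that N4 would prefer C8. It thought that bringing the substituted C8 up to C6 would cost more than bringing the bare C3 there. The forecaster judged that the slim N4 would tolerate the substituted carbon easily. The forecaster expected that the path forming C6-C3 and N4-C8 would have the lower barrier.

Now the energies: the level is ωB97M-V/def2-TZVP//B3LYP-D3(BJ)/def2-SVP in the gas phase, the energies are given in electronic energy and a barrier is counted from the separated molecules, unless something else is named. The blind forecast that the substituted carbon at nitrogen path would have the lower barrier does not hold: the barrier in electronic energy above the separated molecules at ωB97M-V/def2-TZVP//B3LYP-D3(BJ)/def2-SVP in the gas phase on the substituted carbon at nitrogen path, 18.3 kcal/mol, and that on the substituted carbon at carbon path, 19.1 kcal/mol, are about the same.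

Each transition state has the reacting atoms in a ring of five, and each is s-trans: the carbonyl group on C6 has its oxygen on the side of its bond to C6 away from the double bond C6-N1. The optimised structures differ in their forming bonds. One saddle point has C6-C3 at 2.23 Å and N4-C8 at 2.19 Å at the transition state of the substituted carbon at nitrogen path. The other has C6-C8 at 2.30 Å and N4-C3 at 2.12 Å at the transition state of the substituted carbon at carbon path.

Next, the direct comparison of the two barriers: the barrier in electronic energy above the separated molecules at ωB97M-V/def2-TZVP//B3LYP-D3(BJ)/def2-SVP in the gas phase of the substituted carbon at carbon path and that of the substituted carbon at nitrogen path lie 0.8 kcal/mol apart, which counts as about the same. The substituted carbon at nitrogen path and the substituted carbon at carbon path lie too close to name a winner.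

How far have the bonds come at these saddle points? For that question, the bond orders are of Wiberg's kind, in the IAO basis, at B3LYP-D3(BJ)/def2-SVP. The transition state is early in both paths. On the path with the cyanomethyl-bearing carbon bonded to C6, N4-C3 and C6-C8 are about equally far along at the transition state of the substituted carbon at carbon path. Across the pair, the two paths are about the same in the mean share of their change in bond order that the two forming bonds have made and the synchronicity, all at the transition state.

At the product end, the reaction energy in electronic energy between the separate, relaxed molecules of the two sides at ωB97M-V/def2-TZVP//B3LYP-D3(BJ)/def2-SVP in the gas phase on the substituted carbon at nitrogen path, -46.0 kcal/mol, is lower than that on the substituted carbon at carbon path, -44.7 kcal/mol. Finally, the barrier in electronic energy above the separated molecules at B3LYP-D3(BJ)/def2-SVP in the gas phase on the substituted carbon at nitrogen path, 14.4 kcal/mol, and that on the substituted carbon at carbon path, 13.8 kcal/mol, are about the same.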